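In `Br/[CH:8]=[CH:4]/[CH:2]=[CH2:6].C[C:7]#[C:9]C#N>>C[C:7]1=[C:9](C#N)[CH2:6][CH:2]=[CH:4][C@@H:8]1Br`, C8 at one end of the diene carries a bromine atom and C6 at the other end is a bare methylene, while the alkyne carbons C7 and C9 carry a methyl group and a cyano group. Bonds C6-C9 and C8-C7 form and close a ring of six atoms. C2-C4 rises to a double bond, C6-C2 and C4-C8 drop to single bonds, and the triple bond C9-C7 becomes a double bond. The step drawn here, read from left to right, is a Diels-Alder reaction with an alkyne as the dienophile.

The forecaster reasoned that the diene was mildly electron-rich and that the cyano group made the alkyne electron-poor. It expected a frontier gap that was not large. It thought that the alkyne would react more sluggishly than a comparably activated alkene because the forming bonds would have to bend a linear arrangement. The methyl group on C7 was thought to add hindrance near the bromine and to weaken the acceptor power of the alkyne a little. The forecaster reasoned that two pi bonds would be traded for two new sigma bonds. It expected a strongly downhill step and a slight reduction from the methyl and bromine neighbours.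

How high is the barrier? Here the level is ωB97M-V/def2-TZVP//B3LYP-D3(BJ)/def2-SVP in the gas phase, energies are told in electronic energy and a barrier is measured from the separated molecules, save where something else is named. The calculation gives a 23.0 kcal/mol barrier at ωB97M-V/def2-TZVP//B3LYP-D3(BJ)/def2-SVP in the gas phase, in electronic energy, above the separated molecules. The blind forecast of 25.0 kcal/mol for the barrier in electronic energy above the separated molecules at ωB97M-V/def2-TZVP//B3LYP-D3(BJ)/def2-SVP in the gas phase turned out 2.0 kcal/mol too high, which counts as a hit.

The first correction yields a 24.3 kcal/mol barrier at ωB97M-V/def2-TZVP//B3LYP-D3(BJ)/def2-SVP in the gas phase, in electronic energy with zero-point energy, above the separated molecules. Thermal terms then lead to a 23.6 kcal/mol barrier at ωB97M-V/def2-TZVP//B3LYP-D3(BJ)/def2-SVP in the gas phase, in enthalpy, above the separated molecules. The free energy of activation is the difference in Gibbs free energy between the saddle point and the starting molecules at a stated temperature and standard state. On that scale the step has a 36.4 kcal/mol barrier at ωB97M-V/def2-TZVP//B3LYP-D3(BJ)/def2-SVP in the gas phase, in free energy (harmonic, 1 atm), above the separated molecules. The treatment of the low modes yields a 36.8 kcal/mol barrier at ωB97M-V/def2-TZVP//B3LYP-D3(BJ)/def2-SVP in the gas phase, in free energy (low modes after Grimme, 1 atm), above the separated molecules. The standard state enters next, with a 34.5 kcal/mol barrier at ωB97M-V/def2-TZVP//B3LYP-D3(BJ)/def2-SVP in the gas phase, in free energy (harmonic, 1 M), above the separated molecules. Both choices at once lead to a 34.9 kcal/mol barrier at ωB97M-V/def2-TZVP//B3LYP-D3(BJ)/def2-SVP in the gas phase, in free energy (low modes after Grimme, 1 M), above the separated molecules.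

The geometries can stay while the method changes. On the geometries optimised at B3LYP-D3(BJ)/def2-SVP, the saddle point's and those of the minima on both sides, the barrier in electronic energy above the separated molecules in the gas phase comes to 17.9 kcal/mol at B3LYP-D3(BJ)/def2-SVP, 20.3 kcal/mol at B3LYP-D3(BJ)/def2-TZVP, 22.8 kcal/mol at M06-2X/def2-TZVP, 24.8 kcal/mol at ωB97X-D/def2-TZVP and 23.0 kcal/mol at ωB97M-V/def2-TZVP. Keeping the same functional, from B3LYP-D3(BJ)/def2-SVP to B3LYP-D3(BJ)/def2-TZVP//B3LYP-D3(BJ)/def2-SVP the barrier, counted from the separated molecules, rises by 2.4 kcal/mol; both barriers are in electronic energy in the gas phase. Changing the functional as well, from B3LYP-D3(BJ)/def2-SVP to M06-2X/def2-TZVP//B3LYP-D3(BJ)/def2-SVP the barrier, counted from the separated molecules, rises by 4.9 kcal/mol; both barriers are in electronic energy in the gas phase. In the same comparison, from B3LYP-D3(BJ)/def2-SVP to ωB97X-D/def2-TZVP//B3LYP-D3(BJ)/def2-SVP the barrier, counted from the separated molecules, rises by 6.9 kcal/mol; both barriers are in electronic energy in the gas phase.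

Continuum solvent enters last. Going from the gas phase to a conductor-like polarizable continuum model of acetonitrile at B3LYP-D3(BJ)/def2-SVP, in electronic energy, moves the barrier, counted from the separated molecules, by 0.7 kcal/mol: the two values count as about the same. Next, going from the gas phase to the SMD (solvation model based on density) continuum model of acetonitrile at B3LYP-D3(BJ)/def2-SVP, in electronic energy, moves the barrier, counted from the separated molecules, by 0.7 kcal/mol: the two values count as about the same. For the third model, going from the gas phase to a conductor-like polarizable continuum model of toluene at B3LYP-D3(BJ)/def2-SVP, in electronic energy, moves the barrier, counted from the separated molecules, by 0.4 kcal/mol: the two values count as about the same. For the fourth, going from the gas phase to the SMD (solvation model based on density) continuum model of toluene at B3LYP-D3(BJ)/def2-SVP, in electronic energy, moves the barrier, counted from the separated molecules, by 1.0 kcal/mol: the two values count as about the same.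

The step leads to the ring `CC1=C(C#N)CC=C[C@@H]1Br`. The path has a -63.5 kcal/mol reaction energy at ωB97M-V/def2-TZVP//B3LYP-D3(BJ)/def2-SVP in the gas phase, in electronic energy, between the minima at the two ends of the path. The same path also has a -62.5 kcal/mol reaction energy at B3LYP-D3(BJ)/def2-SVP in the gas phase, in electronic energy, between the minima at the two ends of the path. The separate molecules give a -65.0 kcal/mol reaction energy at ωB97M-V/def2-TZVP//B3LYP-D3(BJ)/def2-SVP in the gas phase, in electronic energy, between the separate, relaxed molecules of the two sides. As for the reaction energy, the blind forecast of -46.0 kcal/mol for the reaction energy in electronic energy between the separate, relaxed molecules of the two sides at ωB97M-V/def2-TZVP//B3LYP-D3(BJ)/def2-SVP in the gas phase turned out 19.0 kcal/mol too high.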